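`COC[C:8](=[C:5]=[O:7])[C:10](C)=[O:1].C[C:2]#[CH:3]>>COC[c:8]1[c:5](=[O:7])[cH:3][c:2](C)[o:1][c:10]1C`

`C[C:10](=[O:1])[C:8](C(F)(F)F)=[C:5]=[O:7].C[C:2]#[CH:3]>>C[c:10]1[o:1][c:2](C)[cH:3][c:5](=[O:7])[c:8]1C(F)(F)F`

Each of the two reactions drawn here, read from left to right, is a [4+2] cycloaddition of an alpha-oxoketene with an alkyne to a 4H-pyran-4-one.

The alkyne partner stays the same in the methoxymethyl member and the trifluoromethyl member: it is propyne, with C2 carrying the methyl group and C3 as the terminal carbon. The ketene partner keeps the same working parts as well. C8 carries an acetyl group, with carbonyl carbon C10 and oxygen O1, and it is also the end of a ketene unit running on through C5 to O7. Two bonds form, the same two in both members: O1-C2 joins the acetyl oxygen to the inner alkyne carbon, and C5-C3 joins the middle ketene carbon to the terminal alkyne carbon. No bond breaks outright. O1-C10 drops to a single bond, C8-C5 drops to a single bond, C10-C8 rises to a double bond, and the triple bond C2-C3 ends up as a double bond. The one change is the group on C8: methoxymethyl in one member, trifluoromethyl in the other. C8 takes part in neither new bond, and it stands next to C5, which gains one. Each product is a pyranone, a ring of six atoms with one ring oxygen. O7 stays on C5 as the ring carbonyl, methyl groups sit on C10 and C2, C3 keeps its hydrogen, and C8, between C10 and C5, carries the group that differs.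

Either member's barrier starts from the separated molecules; a gap is called only where it is larger than 1.0 kcal/mol; electronic energy and the gas phase hold for every barrier here; the geometries come from B3LYP-D3(BJ)/def2-SVP for both levels.

For the methoxymethyl member the barrier at M06-2X/def2-TZVP is 21.5 kcal/mol, for the trifluoromethyl member it is 19.5 kcal/mol: the two lie 2.0 kcal/mol apart, and the trifluoromethyl member has the lower barrier.

The barriers at ωB97M-V/def2-TZVP are 20.3 kcal/mol for the methoxymethyl member and 19.1 kcal/mol for the trifluoromethyl member; the trifluoromethyl member's is the lower by 1.2 kcal/mol.

From M06-2X/def2-TZVP to ωB97M-V/def2-TZVP the methoxymethyl member's barrier moves by -1.2 kcal/mol and the trifluoromethyl member's by -0.4 kcal/mol; the gap, the trifluoromethyl member's barrier less the methoxymethyl member's, goes from -2.0 kcal/mol to -1.2 kcal/mol: a move of 0.8 kcal/mol.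

Among 333 counted pairs that 229 reactions of the class form, a single barrier moves by a median of 0.9 kcal/mol, the gap of a pair by a median of 0.3 kcal/mol, signs left aside; eight of ten gaps keep within 0.5 kcal/mol; the order that is called at M06-2X/def2-TZVP, in 231 pairs, stands at ωB97M-V/def2-TZVP in 212, is turned round in none and is too close to call in 19; this pair is among those counted.

As for a further pair of this class, the gap at M06-2X/def2-TZVP stands for the gap at ωB97M-V/def2-TZVP, give or take 0.5 kcal/mol in eight cases of ten; a barrier by itself moves by 0.9 kcal/mol in the median, at least twice as far as a gap (0.3 kcal/mol); how true either level is lies outside these numbers.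

The gap of this pair moves by 0.8 kcal/mol, which lies beyond the 0.5 kcal/mol of eight in ten; and the order stands: the lower barrier is the trifluoromethyl member's at M06-2X/def2-TZVP and at ωB97M-V/def2-TZVP.

How often such an estimate holds was counted on some computed cases of the class; for further cases it may hold less often.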